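`C/[N:7]=[N+:3](\C)[N-:4]C(=O)C(F)(F)F.C[C:2]#[CH:5]`

When only the group on C2 changes, what moves along with the barrier?

Let us draw the reaction for the methyl member on the board: `C/[N:7]=[N+:3](\C)[N-:4]C(=O)C(F)(F)F.C[C:2]#[CH:5]>>C[N:7]1[N:3](C)[N:4](C(=O)C(F)(F)F)[C:2](C)=[CH:5]1`. The reactant common to all five members is `C/[N:7]=[N+:3](\C)[N-:4]C(=O)C(F)(F)F`. Reading along its chain, N7 carries a methyl group and a double bond to N3. N3 carries the formal positive charge and a second methyl group. N4 carries the formal negative charge and an acyl group. Opposite this chain we write a triple bond, with a hydrogen on C5 and the varied group on C2.

In every member two new bonds form: N7-C5 forms at one end of the chain and N4-C2 forms at the other. As drawn, N7-N3 drops to a single bond, and C5-C2 goes from a triple bond to a double bond. Closing both new bonds gives a drawn ring of five atoms: N7, N3, N4, C2 and C5.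

Now the five partners of that reactant. We have `[CH:5]#[C:2]CC#N` for cyanomethyl, `[CH:5]#[C:2]SC` for methylthio, `[CH:5]#[C:2]C` for methyl, `[CH:5]#[C:2]C(F)F` for difluoromethyl and `[CH:5]#[C:2]C(F)(F)F` for trifluoromethyl. Let us sort them by the atom bonded directly to C2. Methylthio puts a sulfur there, and the other four put a carbon there. That carbon bears three hydrogens in methyl, and two hydrogens and a cyano group in cyanomethyl. It bears two fluorines and a hydrogen in difluoromethyl, and three fluorines in trifluoromethyl. In every case the variation sits right on a reacting carbon: C2 is the atom that takes the new bond to N4, the nitrogen with the acyl group, and C5 keeps its hydrogen and takes the new bond to N7.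

We need energies at this point, and the level is ωB97M-V/def2-TZVP//B3LYP-D3(BJ)/def2-SVP in the gas phase and the energies are given in electronic energy, unless something else is named; a barrier is counted from the separated molecules.

How high does each member climb? In the calculation, in rising order of the barrier in electronic energy above the separated molecules at ωB97M-V/def2-TZVP//B3LYP-D3(BJ)/def2-SVP in the gas phase: the difluoromethyl member, 8.6 kcal/mol, and the cyanomethyl member, 8.7 kcal/mol, about the same; the trifluoromethyl member, 10.9 kcal/mol; the methyl member, 12.7 kcal/mol, and the methylthio member, 12.7 kcal/mol, about the same. The five members span a range of 4.1 kcal/mol between the lowest and the highest value of the barrier in electronic energy above the separated molecules at ωB97M-V/def2-TZVP//B3LYP-D3(BJ)/def2-SVP in the gas phase in the series.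

Which quantities go on the board beside those barriers? Let us take them one at a time: how far each new bond has come at the saddle point, how evenly the two bonds change, and then the reaction energy.

For the progress of each bond, bond orders are Wiberg bond orders in the IAO basis, at B3LYP-D3(BJ)/def2-SVP. Where on the path does the saddle point stand? Here the calculation is brief: the transition state is early in all five members.

How far has the bond to the substituted carbon come? Looking at N4-C2 on its own, the optimised structures give this answer: in rising order of the share of its change in bond order that N4-C2 has made at the transition state: the methylthio member, 19%; the difluoromethyl member, 26%, and the methyl member, 26%, and the trifluoromethyl member, 27%, and the cyanomethyl member, 29%, about the same.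

What happens at the one member with sulfur on C2, once we bring in the second new bond? N7-C5 has covered 38% of the way to its product bond order at the transition state of the methylthio member, and at the transition state of the methylthio member, N7-C5 is further along than N4-C2.

We put the same question to the member with three fluorines on the carbon next to C2. N7-C5 has covered 31% of the way to its product bond order at the transition state of the trifluoromethyl member, and at the transition state of the trifluoromethyl member, N7-C5 and N4-C2 are about equally far along.

The member with the cyano group gets that question too. N7-C5 has covered 34% of the way to its product bond order at the transition state of the cyanomethyl member, and at the transition state of the cyanomethyl member, N7-C5 and N4-C2 are about equally far along.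

How evenly do the two new bonds change in each member? The calculation assigns a synchronicity of 0.67 at the transition state of the methylthio member, a synchronicity of 0.85 at the transition state of the methyl member and a synchronicity of 0.88 at the transition state of the difluoromethyl member. On the same scale, the remaining two members carry a synchronicity of 0.92 at the transition state of the cyanomethyl member and a synchronicity of 0.93 at the transition state of the trifluoromethyl member.

Our last quantity is the reaction energy, where we lean on the calculation once more: in rising order of the reaction energy in electronic energy between the separate, relaxed molecules of the two sides at ωB97M-V/def2-TZVP//B3LYP-D3(BJ)/def2-SVP in the gas phase: the difluoromethyl member, -65.8 kcal/mol, and the cyanomethyl member, -64.8 kcal/mol, about the same; the trifluoromethyl member, -63.7 kcal/mol; the methyl member, -61.5 kcal/mol, and the methylthio member, -60.6 kcal/mol, about the same.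

Does the reaction energy go along with the barrier here?

Among the five members, in every pair that differs in both, the lower barrier in electronic energy above the separated molecules at ωB97M-V/def2-TZVP//B3LYP-D3(BJ)/def2-SVP in the gas phase goes with the lower reaction energy between the separate, relaxed molecules of the two sides.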